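`N#C[C:1]([CH:7]=[CH2:5])=[CH2:2].C[C:9](c1ccccc1)=[S:3]`

Kept fixed in both reactions: the diene `N#C[C:1]([CH:7]=[CH2:5])=[CH2:2]`, with its cyano group on C1, and on the other side a carbon-sulfur double bond, C9-S3, with a methyl group on C9. The phenyl case as drawn: `N#C[C:1]([CH:7]=[CH2:5])=[CH2:2].C[C:9](c1ccccc1)=[S:3]>>C[C@@:9]1(c2ccccc2)[CH2:2][C:1](C#N)=[CH:7][CH2:5][S:3]1`. Two bonds form, C2-C9 and C5-S3, and a six-membered ring closes that holds S3 and keeps the cyano group. Inside the old diene, C1-C7 rises to a double bond, and C2-C1 and C7-C5 drop to single bonds; C9-S3 drops to a single bond as well.

The one change is the second group on C9: phenyl in `C[C:9](=[S:3])c1ccccc1`, cyclopropyl in `C[C:9](=[S:3])C1CC1`. C9 is a reacting atom: it carries the new bond C2-C9 and gives up its double bond to S3. The swap sits directly on it.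

Open questions for me: how high is the barrier in each member? Does the new bond at C9 respond to the swap, or the other new bond, at S3? What charge sits on C9 and S3? Where does each reaction end up?

Energies first. Unless something else is named, barriers are counted from the separated molecules and given in electronic energy, in the gas phase, at ωB97M-V/def2-TZVP//B3LYP-D3(BJ)/def2-SVP. In the calculation, from the cyclopropyl member to the phenyl member the barrier in electronic energy above the separated molecules at ωB97M-V/def2-TZVP//B3LYP-D3(BJ)/def2-SVP in the gas phase goes down by 1.7 kcal/mol, from 14.8 kcal/mol to 13.1 kcal/mol.

Now the transition states, side by side. By bond order is meant the Wiberg bond order in the IAO basis, by charge the IAO charge, at B3LYP-D3(BJ)/def2-SVP. The bond at the changed atom comes up for checking: how far has C2-C9 got in each member? The two members are about the same in the share of its change in bond order that C2-C9 has made, the charge on C2 and the charge on C5, all at the transition state. Then the other new bond, at the sulfur end: how far has C5-S3 got? The share of its change in bond order that C5-S3 has made at the transition state of the cyclopropyl member, 33%, is smaller than that at the transition state of the phenyl member, 40%. Inside the cyclopropyl member, C2-C9 and C5-S3 are about equally far along at the transition state of the cyclopropyl member. Along the path as a whole, the transition state is early in both members.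

Where does each reaction end? Computed for the closed rings, the reaction energy in electronic energy between the separate, relaxed molecules of the two sides at ωB97M-V/def2-TZVP//B3LYP-D3(BJ)/def2-SVP in the gas phase for the phenyl member, -40.5 kcal/mol, is lower than that for the cyclopropyl member, -37.3 kcal/mol. On the geometry's own footing, the barrier in electronic energy above the separated molecules at B3LYP-D3(BJ)/def2-SVP in the gas phase for the phenyl member, 6.7 kcal/mol, is lower than that for the cyclopropyl member, 8.0 kcal/mol.

Back to the atoms of the old double bond, the carbon that carries the swapped group and its sulfur partner. At the carbon end, the charge on C9 at the transition state of the phenyl member, -0.07 e, is more negative than that at the transition state of the cyclopropyl member, -0.04 e. At the sulfur end, the charge on S3 at the transition state of the phenyl member, -0.04 e, is more positive than that at the transition state of the cyclopropyl member, -0.09 e. Does the barrier go along with the charge on S3 at the transition state? In this pair the lower barrier in electronic energy above the separated molecules at ωB97M-V/def2-TZVP//B3LYP-D3(BJ)/def2-SVP in the gas phase goes with the less negative charge on S3 at the transition state.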